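`[CH:1]#[N+:6][CH2-:3].CC(C)O[CH:5]=[C:2](C)C`

C5 carries the isopropoxy group through its oxygen and one hydrogen, while C2 carries two methyl groups, so the alkene is substituted at both ends. On the other partner the chain runs C1, N6, C3: C1 is the terminal carbon triple-bonded to N6, and C3 is the methylene end with the formal negative charge. The whole step as drawn: `[CH:1]#[N+:6][CH2-:3].CC(C)O[CH:5]=[C:2](C)C>>CC(C)O[C@H:5]1[CH2:3][N:6]=[CH:1][C:2]1(C)C`.

As drawn, from left to right, this step is a 1,3-dipolar cycloaddition of a nitrile ylide to an alkene.

Two bonds form, C1-C2 and C3-C5. The product holds a five-membered ring.

The forecaster thought the dipole very reactive. The forecaster judged that substituents on both C2 and C5 should raise the barrier. It reasoned that an electron-rich alkene would be a poor partner for a nucleophilic dipole. For the energy of reaction, the forecaster pictured the dipole as a high-energy, charge-separated species. It expected energy to be released as two pi bonds gave two new single bonds.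

Time to attach energies. What follows is electronic energy at ωB97M-V/def2-TZVP on geometries from B3LYP-D3(BJ)/def2-SVP in the gas phase, with each barrier counted from the separated molecules, wherever nothing else is named.

The climb to the saddle point comes out as a 13.5 kcal/mol barrier above the separated molecules, in electronic energy at ωB97M-V/def2-TZVP//B3LYP-D3(BJ)/def2-SVP in the gas phase. On the height of this step, the blind forecast of 12.0 kcal/mol for the barrier in electronic energy above the separated molecules at ωB97M-V/def2-TZVP//B3LYP-D3(BJ)/def2-SVP in the gas phase lies 1.5 kcal/mol under the calculated value and counts as a hit.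

Now through the kinds of energy. Next comes a 14.5 kcal/mol barrier above the separated molecules, in electronic energy with zero-point energy at ωB97M-V/def2-TZVP//B3LYP-D3(BJ)/def2-SVP in the gas phase.

The enthalpy of activation is the enthalpy difference between saddle point and separated reactants: electronic energy plus zero-point energy, thermal energy and the pressure-volume term.

Here the calculation has a 14.0 kcal/mol barrier above the separated molecules, in enthalpy at ωB97M-V/def2-TZVP//B3LYP-D3(BJ)/def2-SVP in the gas phase.

Free energy comes next, with a 26.5 kcal/mol barrier above the separated molecules, in free energy (harmonic, 1 atm) at ωB97M-V/def2-TZVP//B3LYP-D3(BJ)/def2-SVP in the gas phase.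

With the low modes treated differently and the standard state switched, the value to note is a 24.9 kcal/mol barrier above the separated molecules, in free energy (low modes after Grimme, 1 M) at ωB97M-V/def2-TZVP//B3LYP-D3(BJ)/def2-SVP in the gas phase.

Back to electronic energy, for functional and basis set: level after level on the same structures (the saddle point and the minima on both sides, from B3LYP-D3(BJ)/def2-SVP), the barrier in electronic energy above the separated molecules in the gas phase reads 10.6 kcal/mol at B3LYP-D3(BJ)/def2-SVP, 12.4 kcal/mol at B3LYP-D3(BJ)/def2-TZVP, 11.9 kcal/mol at M06-2X/6-311+G(d,p), 9.9 kcal/mol at PBE0-D3(BJ)/def2-SVP and 13.5 kcal/mol at ωB97M-V/def2-TZVP.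

Continuum solvent goes last. The barrier, counted from the separated molecules, rises by 2.5 kcal/mol on the way from the gas phase into a conductor-like polarizable continuum model of acetonitrile, at B3LYP-D3(BJ)/def2-SVP, in electronic energy, and the barrier, counted from the separated molecules, rises by 1.4 kcal/mol on the way from the gas phase into a conductor-like polarizable continuum model of toluene, at B3LYP-D3(BJ)/def2-SVP, in electronic energy.

Now where the step leads. The path ends with a reaction energy of -67.9 kcal/mol between the minima at the two ends of the path, in electronic energy at ωB97M-V/def2-TZVP//B3LYP-D3(BJ)/def2-SVP in the gas phase. The step closes with a reaction energy of -72.2 kcal/mol between the separate, relaxed molecules of the two sides, in electronic energy at ωB97M-V/def2-TZVP//B3LYP-D3(BJ)/def2-SVP in the gas phase. The blind forecast of -65.0 kcal/mol for the reaction energy in electronic energy between the separate, relaxed molecules of the two sides at ωB97M-V/def2-TZVP//B3LYP-D3(BJ)/def2-SVP in the gas phase lies 7.2 kcal/mol over the calculated value.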